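How high is the barrier of this step, and how far does that number differ from one level of theory to another?

Let us begin with the ring of atoms in which the bonds change, and read it off the reaction as drawn: `c1ccc([CH:8]=[N+:4]=[N-:9])cc1.COC(=O)C[C:6]#[CH:1]>>COC(=O)C[C:6]1=[CH:1][N:9]=[N:4][C@H:8]1c1ccccc1`. At the saddle point the reacting atoms C8, N4, N9, C1 and C6 form a ring. Look at the two partners in turn. In the diazo compound, C8 carries the phenyl ring and one hydrogen and is joined to N4, which bears a formal plus charge, and N4 is joined to the terminal N9, which bears a formal minus charge. In the alkyne, C1 carries a hydrogen, and C6 carries the methylene group that leads to the ester group. Two bonds form: C8-C6 and N9-C1. C8-N4 drops to a single bond. C6-C1, drawn triple in the alkyne, is drawn double in the product, and the product carries no formal charges.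

The step drawn here, read from left to right, is a 1,3-dipolar cycloaddition of a diazo compound to an alkyne.

The saddle point and the minima on both sides were optimised at B3LYP-D3(BJ)/def2-SVP, and every other level named here is a single point on those geometries. That leaves three questions for you. How high does the saddle point stand above the separated molecules? How much energy lies between the two sides of the reaction? And how far does the barrier shift from level to level?

Energies are given in electronic energy at B3LYP-D3(BJ)/def2-SVP in the gas phase and a barrier is counted from the separated molecules, unless something else is named. The calculation gives the step an 8.8 kcal/mol barrier in electronic energy above the separated molecules at B3LYP-D3(BJ)/def2-SVP in the gas phase. Between the two sides it finds a reaction energy that comes to -53.8 kcal/mol in electronic energy between the separate, relaxed molecules of the two sides at B3LYP-D3(BJ)/def2-SVP in the gas phase.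

Now keep the basis set of that level and change only the functional. This single point yields an 8.3 kcal/mol barrier in electronic energy above the separated molecules at PBE0-D3(BJ)/def2-SVP//B3LYP-D3(BJ)/def2-SVP in the gas phase. Beside it stands a reaction energy that comes to -62.3 kcal/mol in electronic energy between the separate, relaxed molecules of the two sides at PBE0-D3(BJ)/def2-SVP//B3LYP-D3(BJ)/def2-SVP in the gas phase. Going from B3LYP-D3(BJ)/def2-SVP to PBE0-D3(BJ)/def2-SVP//B3LYP-D3(BJ)/def2-SVP, in electronic energy in the gas phase, moves the barrier, counted from the separated molecules, by 0.5 kcal/mol: the two values count as about the same.

Two levels remain, each with a functional and a basis set of its own. The first of them yields a 13.2 kcal/mol barrier in electronic energy above the separated molecules at M06-2X/6-311+G(d,p)//B3LYP-D3(BJ)/def2-SVP in the gas phase. For the two sides of the reaction it has a reaction energy that comes to -53.6 kcal/mol in electronic energy between the separate, relaxed molecules of the two sides at M06-2X/6-311+G(d,p)//B3LYP-D3(BJ)/def2-SVP in the gas phase. Going from B3LYP-D3(BJ)/def2-SVP to M06-2X/6-311+G(d,p)//B3LYP-D3(BJ)/def2-SVP, in electronic energy in the gas phase, raises the barrier, counted from the separated molecules, by 4.4 kcal/mol.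

The second of them yields a 15.8 kcal/mol barrier in electronic energy above the separated molecules at ωB97X-D/def2-TZVP//B3LYP-D3(BJ)/def2-SVP in the gas phase. For the two sides it has a reaction energy that comes to -54.6 kcal/mol in electronic energy between the separate, relaxed molecules of the two sides at ωB97X-D/def2-TZVP//B3LYP-D3(BJ)/def2-SVP in the gas phase. Going from B3LYP-D3(BJ)/def2-SVP to ωB97X-D/def2-TZVP//B3LYP-D3(BJ)/def2-SVP, in electronic energy in the gas phase, raises the barrier, counted from the separated molecules, by 7.0 kcal/mol.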